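What is the barrier of this step, given that one saddle point can be quoted as several numbers? In `C[S@:2](=O)[O:7][CH2:8][C:4]#[C:9]c1cccc([N+](=O)[O-])c1>>C[S@:2](=O)(=[O:7])[C:9](c1cccc([N+](=O)[O-])c1)=[C:4]=[CH2:8]`, C9-S2 forms. In the same step, C8-O7 breaks. The step drawn here, read from left to right, is a [2,3] rearrangement of a propargyl sulfinate to an allenyl sulfone. In the reactant, S2 carries a methyl group, an oxo oxygen and O7; O7 is joined to the methylene carbon C8, C8 to C4, and C4 by a triple bond to C9, which bears the nitrophenyl ring. In the product, S2 holds the methyl group, both oxygens and C9, and the chain C9, C4, C8 is an allene with a methylene end. As drawn, O7-S2 rises to a double bond, and C4-C8 rises to a double bond. At the transition state, S2, O7, C8, C4 and C9 form a ring of five atoms.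

How high does this saddle point stand above the reactant? What becomes of that height when the bare electronic energy gives way to zero-point energy, to enthalpy and to free energy, and when the treatment of low modes and the standard state change? And where does the step end, relative to its start?

The setting, unless another is named: electronic energy, ωB97M-V/def2-TZVP//B3LYP-D3(BJ)/def2-SVP, the gas phase; a barrier is measured from the minimum at the reactant end of the path. The answer opens with the bare electronic energy, where the calculation finds a 27.7 kcal/mol barrier above the minimum at the reactant end of the path, in electronic energy at ωB97M-V/def2-TZVP//B3LYP-D3(BJ)/def2-SVP in the gas phase.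

Zero-point energy is the vibrational energy that a molecule retains even in its vibrational ground state. Taking it in, the same saddle point carries a 26.9 kcal/mol barrier above the minimum at the reactant end of the path, in electronic energy with zero-point energy at ωB97M-V/def2-TZVP//B3LYP-D3(BJ)/def2-SVP in the gas phase. At B3LYP-D3(BJ)/def2-SVP in the gas phase, electronic energy with zero-point energy in place of electronic energy moves the barrier, counted from the minimum at the reactant end of the path, by 0.8 kcal/mol, which counts as about the same.

Enthalpy comes next, and with it the step has a 26.2 kcal/mol barrier above the minimum at the reactant end of the path, in enthalpy at ωB97M-V/def2-TZVP//B3LYP-D3(BJ)/def2-SVP in the gas phase. At B3LYP-D3(BJ)/def2-SVP in the gas phase, enthalpy in place of electronic energy lowers the barrier, counted from the minimum at the reactant end of the path, by 1.5 kcal/mol.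

Turning to free energy, the harmonic treatment yields a 28.5 kcal/mol barrier above the minimum at the reactant end of the path, in free energy (harmonic, 1 atm) at ωB97M-V/def2-TZVP//B3LYP-D3(BJ)/def2-SVP in the gas phase. The treatment of low modes after Grimme brings a 27.8 kcal/mol barrier above the minimum at the reactant end of the path, in free energy (low modes after Grimme, 1 atm) at ωB97M-V/def2-TZVP//B3LYP-D3(BJ)/def2-SVP in the gas phase. At B3LYP-D3(BJ)/def2-SVP in the gas phase, free energy (low modes after Grimme, 1 atm) in place of electronic energy moves the barrier, counted from the minimum at the reactant end of the path, by 0.1 kcal/mol, which counts as about the same.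

The standard state remains. The harmonic treatment at the other standard state yields a 28.5 kcal/mol barrier above the minimum at the reactant end of the path, in free energy (harmonic, 1 M) at ωB97M-V/def2-TZVP//B3LYP-D3(BJ)/def2-SVP in the gas phase. The treatment after Grimme at that standard state brings a 27.8 kcal/mol barrier above the minimum at the reactant end of the path, in free energy (low modes after Grimme, 1 M) at ωB97M-V/def2-TZVP//B3LYP-D3(BJ)/def2-SVP in the gas phase.

The step has a reaction energy of -11.7 kcal/mol between the minima at the two ends of the path, in electronic energy at ωB97M-V/def2-TZVP//B3LYP-D3(BJ)/def2-SVP in the gas phase. It also has a reaction energy of 1.9 kcal/mol between the minima at the two ends of the path, in electronic energy at B3LYP-D3(BJ)/def2-SVP in the gas phase.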